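In `CC(C)(C)[C:5]#[N+:4][S-:9].CS[CH:3]=[CH2:1]>>CS[C@@H:3]1[C:5](C(C)(C)C)=[N:4][S:9][CH2:1]1` the bonds to be made are C5-C3 and S9-C1, and the bonds that lose order are C5-N4 and C3-C1. As drawn, from left to right, this step is a 1,3-dipolar cycloaddition of a nitrile sulfide to an alkene.

The nitrile sulfide holds its three reacting atoms in a row: C5, N4 and S9. C5 carries a tert-butyl group and is joined to N4 by a triple bond. N4 bears the formal positive charge, and S9, bonded to N4 alone, bears the formal negative charge. The alkene is methyl vinyl sulfide, whose double bond joins C3 and C1. C3 carries one hydrogen and the methylsulfanyl group, attached through that group's sulfur atom; C1 is the methylene end, with two hydrogens.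

The drawing pairs the ends in one specific way: C5, the carbon with the tert-butyl group, is joined to C3, the carbon with the methylsulfanyl group, and the terminal S9 is joined to the methylene end C1. No bond breaks outright as drawn. The triple bond C5-N4 becomes a double bond, and C3-C1 drops to a single bond. N4 and S9 stay joined by a single bond in the drawing. Every atom of the two reactants appears in the one product.

What is new in that product is a five-membered ring of C3, C5, N4, S9 and C1, with no formal charges. C5 now bears the tert-butyl group, C3 and a double bond to N4. C3 is a stereocentre bearing hydrogen, the methylsulfanyl group, C5 and C1. C1 is a ring methylene, and S9 is a neutral ring sulfur bonded to N4 and C1.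

B3LYP-D3(BJ)/def2-SVP for energies, geometries and harmonic frequencies alike, ideal gases at 298.15 K and 1 atm each; in this class two molecules meet at the saddle point, and barriers count from the separated molecules. The Gibbs free energy of activation is the electronic barrier plus the changes in zero-point energy and thermal enthalpy, plus the entropy term, which is minus the temperature times the change in entropy. The barrier goes from 5.2 kcal/mol in electronic energy to 19.0 kcal/mol in free energy: by +13.8 kcal/mol. Two molecules become one unit at the saddle point, so free motion turns into vibration: the entropy term alone comes to +13.4 kcal/mol. Four in five of 491 counted reactions of the class show a correction from +12.2 kcal/mol to +14.8 kcal/mol, median +13.3 kcal/mol; here it lies inside that range. Among these reactions a correction of +13.3 kcal/mol brought the electronic barrier to the one in free energy, within a margin of 1.5 kcal/mol, in at least four cases in five. 5.2 kcal/mol plus 13.3 kcal/mol makes 18.5 kcal/mol; computed: 19.0 kcal/mol; the gap, 0.5 kcal/mol, lies inside the margin.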